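In `c1ccc([C:5]#[N+:8][CH2-:6])cc1.Fc1ccc([C:1]#[CH:2])cc1>>Fc1ccc([C:1]2=[CH:2][C:5](c3ccccc3)=[N:8][CH2:6]2)cc1`, a phenyl group sits on C5, which is triply bonded to N8, and N8 in turn carries the methylene end C6. N8 bears the formal positive charge and C6 the formal negative charge. On the alkyne, C1 bears the para-fluorophenyl group and C2 bears a single hydrogen. As drawn, from left to right, this step is a 1,3-dipolar cycloaddition of a nitrile ylide to an alkyne. Two bonds form, C5-C2 and C6-C1. The C1-C2 triple bond drops to a double bond. The product ring has five members, and it holds a carbon-nitrogen double bond and one methylene carbon.

The forecaster reasoned that the nitrile ylide was a high-energy and reactive dipole. It thought that the gap between its frontier orbitals and those of an ordinary alkyne was small, and it expected a low barrier for that reason. The forecaster reasoned that the triple bond and the cumulated bonding of the ylide would give way to two new carbon-carbon single bonds, a carbon-carbon double bond and a carbon-nitrogen double bond. It expected a strong driving force from this exchange, and it thought that quenching the charge-separated dipole would add to it.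

Unless something else is named, an energy here is an electronic energy at ωB97M-V/def2-TZVP on geometries from B3LYP-D3(BJ)/def2-SVP in the gas phase, and a barrier is counted from the separated molecules. The step has a barrier in electronic energy above the separated molecules at ωB97M-V/def2-TZVP//B3LYP-D3(BJ)/def2-SVP in the gas phase that comes to 8.6 kcal/mol. The blind forecast of 10.0 kcal/mol for the barrier in electronic energy above the separated molecules at ωB97M-V/def2-TZVP//B3LYP-D3(BJ)/def2-SVP in the gas phase came out 1.4 kcal/mol too high, which counts as a hit.

With zero-point energy included, the step shows a barrier in electronic energy with zero-point energy above the separated molecules at ωB97M-V/def2-TZVP//B3LYP-D3(BJ)/def2-SVP in the gas phase that comes to 9.0 kcal/mol. Enthalpy comes next, with a barrier in enthalpy above the separated molecules at ωB97M-V/def2-TZVP//B3LYP-D3(BJ)/def2-SVP in the gas phase that comes to 9.0 kcal/mol. In free energy the step shows a barrier in free energy (harmonic, 1 atm) above the separated molecules at ωB97M-V/def2-TZVP//B3LYP-D3(BJ)/def2-SVP in the gas phase that comes to 19.9 kcal/mol. The treatment of low modes after Grimme gives each vibration an entropy between that of a harmonic oscillator and that of a free rotor, closer to the rotor the softer the vibration, while zero-point energy and enthalpy stay harmonic. With that treatment the step carries a barrier in free energy (low modes after Grimme, 1 atm) above the separated molecules at ωB97M-V/def2-TZVP//B3LYP-D3(BJ)/def2-SVP in the gas phase that comes to 21.9 kcal/mol. A change of standard state completes the list, with a barrier in free energy (harmonic, 1 M) above the separated molecules at ωB97M-V/def2-TZVP//B3LYP-D3(BJ)/def2-SVP in the gas phase that comes to 18.0 kcal/mol. The low-mode version of that figure is a barrier in free energy (low modes after Grimme, 1 M) above the separated molecules at ωB97M-V/def2-TZVP//B3LYP-D3(BJ)/def2-SVP in the gas phase that comes to 20.0 kcal/mol.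

The count can also start from the complex that the two molecules form. From that zero the step has a barrier in electronic energy above the complex of the two partners at ωB97M-V/def2-TZVP//B3LYP-D3(BJ)/def2-SVP in the gas phase that comes to 14.1 kcal/mol. The low-mode free energy from the same zero gives a barrier in free energy (low modes after Grimme, 1 M) above the complex of the two partners at ωB97M-V/def2-TZVP//B3LYP-D3(BJ)/def2-SVP in the gas phase that comes to 14.5 kcal/mol. Counted from the complex of the two partners the barrier in electronic energy at B3LYP-D3(BJ)/def2-SVP in the gas phase is 6.8 kcal/mol higher than counted from the separated molecules. The depth of the complex is no sharp number here: in a double-zeta basis close partners borrow each other's basis functions, and that lowers both the complex and the transition state by a few kcal/mol against the separated molecules.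

The path ends with a reaction energy of -91.3 kcal/mol in electronic energy between the minima at the two ends of the path at ωB97M-V/def2-TZVP//B3LYP-D3(BJ)/def2-SVP in the gas phase. The same path shows a reaction energy of -87.5 kcal/mol in electronic energy between the minima at the two ends of the path at B3LYP-D3(BJ)/def2-SVP in the gas phase. The separate molecules give a reaction energy of -96.8 kcal/mol in electronic energy between the separate, relaxed molecules of the two sides at ωB97M-V/def2-TZVP//B3LYP-D3(BJ)/def2-SVP in the gas phase. The blind forecast of -68.0 kcal/mol for the reaction energy in electronic energy between the separate, relaxed molecules of the two sides at ωB97M-V/def2-TZVP//B3LYP-D3(BJ)/def2-SVP in the gas phase came out 28.8 kcal/mol too high.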